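`c1(O)[c:7]c(c(c(c1[C@H]1[C@@H]([C@@H](O)[C@@H]([C@@H](CO)O1)O)O)O)C(=O)CCc1ccc(cc1)OCC)OC[CH:8]=[CH2:4]`

How high is the barrier for C7 to bond to C4?

The reaction as drawn reads `c1(O)[c:7]c(c(c(c1[C@H]1[C@@H]([C@@H](O)[C@@H]([C@@H](CO)O1)O)O)O)C(=O)CCc1ccc(cc1)OCC)OC[CH:8]=[CH2:4]>>c1(c(C(=O)CCc2ccc(cc2)OCC)c2OC[CH:8][CH2:4][c:7]2c(O)c1[C@H]1[C@@H]([C@@H](O)[C@H](O)[C@@H](CO)O1)O)O`. The step is a closure of a six-membered ring by an aryl radical at an allyl group.

What can be read off the drawing? C7 is the ring carbon that bears the radical. One of its neighbours carries a hydroxyl group, and the other carries the ether oxygen of the allyl group. That oxygen is bonded to a methylene carbon, and this carbon is bonded to C8, which has a double bond to the terminal carbon C4. One bond forms, C4-C7. The new ring in the product holds six atoms. C4-C8 turns into a single bond, and the product is drawn with its radical on C8.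

Two questions have to be settled before any energy is worth asking for. How far apart are C4 and C7 at the saddle point, and how much has the double bond stretched there? The reactant gives the baseline, with C4-C8 at 1.32 Å at the start of the path. The transition state has C4-C7 at 2.33 Å at the saddle and C4-C8 at 1.34 Å at the saddle point. The product has C4-C7 at 1.51 Å at the product end of the path and C4-C8 at 1.48 Å at the path's end.

These are geometries, and the cost of the step has yet to be known. The origin of both energies and geometries is OrbMol v2 (a neural network potential). Here, energies are gas-phase electronic energy, counted from the minimum on the reactant side. How high is the climb? The calculation returns a barrier that comes to 4.9 kcal/mol. And where does the step finish? The ring closure comes with a reaction energy of -44.3 kcal/mol between the two end minima. A single starting conformer lies behind the barrier. The potential imitates ωB97M-V in def2-TZVPD.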